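On seeing `c1(ccc[nH]1)CN(S(=O)(=O)[c:2]1ccc(OC)[c:1]([cH:9]1)OC)C1CCC1.[CH3:8]>>C1(N(S([C:2]2C=CC(OC)=[C:1](OC)[C@@H:9]2[CH3:8])(=O)=O)Cc2[nH]ccc2)CCC1`, the forecaster thought that the new carbon-carbon bond should make the step clearly exothermic and the transition state early. In kind, the step is an addition of a small carbon radical to a carbon of a six-membered aromatic ring. The attacked ring carbon is C9, which carries a hydrogen and lies between C2, bearing the sulfonyl group, and C1, bearing a methoxy group. The methyl carbon is C8, and C9-C8 is the new bond that forms.

The forecaster pictured the unpaired electron of the adduct spread over five ring carbons, with a large share on C2 and C1. The forecaster reasoned that the sulfonyl group should stabilise that spin modestly and make the ring electron-poor. To the forecaster, such a ring should suit a slightly nucleophilic methyl radical. The methoxy group was expected to offer its lone pairs to the spin. These effects should lower the barrier slightly compared with plain benzene. The two groups beside C9 should get in the way of the methyl a little, but the forecaster judged that penalty small. The forecaster assumed that the hydrogen on C9 would bend away from the incoming methyl. Joining two separated species into one at one atmosphere would cost translational and rotational entropy, and the forecaster reasoned that this cost should come on top of the electronic barrier. The forecaster concluded that the forming C9-C8 bond should remain long at an early transition state. The slight electronic activation and the mild hindrance should roughly cancel in their effect on that distance.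

For the energies that come next, the scale is gas-phase free energy (low modes treated after Grimme, at 298 K and 1 atm), from the isolated molecules. A neural network potential named OrbMol v2 gave the energies and geometries. The addition carries an 18.7 kcal/mol barrier. The blind guess of 17.5 kcal/mol for the barrier was 1.2 kcal/mol too low. For the energy balance of the step, the calculation gives a reaction energy that comes to -3.3 kcal/mol between the isolated, relaxed molecules of both sides. The barrier is that of a single initial conformer.

The geometry comes next, beginning with the ring around the attacked carbon. One ring bond shows C2-C9 measuring 1.40 Å at the reactant end, C2-C9 at 1.42 Å in the transition state and C2-C9 at 1.50 Å at the path's product end. Its neighbour in the ring has C9-C1 measuring 1.38 Å at the reactant end of the path, C9-C1 at 1.41 Å at the saddle and C9-C1 at 1.50 Å in the path's last minimum. The new bond shows C9-C8 measuring 1.55 Å at the end of the path and C9-C8 at 2.18 Å at the transition state. The guess of 2.29 Å for C9-C8 turned out 0.11 Å too long. The potential imitates ωB97M-V/def2-TZVPD. To agree with DFT on similar steps, the energy of the separated reactants was raised by four tenths of a kcal/mol.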